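How high is the barrier of this step? Let us begin with the drawing, and the figure will come later in the walk: `CC[C@H](C)[C:2](C[C@H]1C2=COC(C)=CC2=CC(=O)[C@]1(C)O)=[O:6].[RuH:4]<-1<-2<-3<-4<-56(<-[NH:3](CC[O]6)C)<-[cH]6[cH]1[cH]5[cH]2[cH]4[cH]36>>CC[C@H](C)[C@H:2](C[C@H]1C2=COC(C)=CC2=CC(=O)[C@]1(C)O)[OH:6].[Ru:4]<-1<-2<-3<-4<-56([O]CC[N:3]6C)<-[cH]6[cH]1[cH]2[cH]5[cH]4[cH]36`.

The neural network potential OrbMol v2 gave both geometries and energies.

Now read the labels. H4 sits on Ru4 as a hydride, and H3 sits on N3, which also carries a methyl group and is bonded to Ru4. The other partner is a ketone: O6 is its oxygen and C2 its carbonyl carbon. C2 bears a sec-butyl group and a methylene group leading to a fused pair of rings, one holding a ring oxygen, the other a second ketone and a tertiary alcohol.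

What happens here is the reduction of a carbonyl group by a ruthenium hydride and the amine bound beside it.

In the starting complex Ru4 holds benzene and an amino alkoxide. As drawn, C2-H4 and O6-H3 form, and Ru4-H4 and N3-H3 break.

The drawing leaves some questions open. Do the partners drift apart once the hydrogens have crossed? The two drawn molecules form a single complex at the start and at the end. Do the hydrogens cross in one passage, or in separate stages? The path runs through to the alcohol, and it is less sure that no ion pair, with the hydride alone moved, lies on the way behind a saddle point of its own.

What does the shape look like at the top of the climb? At the saddle point the hydride lies nearer to carbon than to the metal but still bridges both, and the proton is on the move. C2-H4 is 1.20 Å in the transition structure, and Ru4-H4 comes to 2.00 Å in the transition structure. O6-H3 is 1.40 Å at the transition state, and at the transition state N3-H3 measures 1.14 Å. At the transition state the angle Ru4-H4-C2 comes to 152°, and the angle N3-H3-O6 measures 170° in the transition state. At the transition state O6-C2 reads 1.34 Å, and Ru4-N3 is 2.11 Å in the transition structure. What about the other two points? No bond lengths are given for the start and the end, as too few were checked.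

OrbMol v2 imitates ωB97M-V/def2-TZVPD, and a small network trained at that level on like steps corrected its electronic energies.

Now for the height you asked about.

Counting starts at the starting minimum, with gas-phase electronic energy.

The step needs a climb of 15.6 kcal/mol to the saddle point.

Only one starting conformer and arrangement of the partners was followed.

The second minimum sits 4.4 kcal/mol above the first. That leaves 11.2 kcal/mol for the reverse step. Zero-point energy is missing from the electronic energies, while a hydrogen moves in this step.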